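`O=[N+]([O-])c1cccc([CH2:7]/[CH:6]=[CH:10]\[CH:3]=[CH:9]/[CH:1]=[CH2:11])c1>>O=[N+]([O-])c1cccc(/[CH:7]=[CH:6]/[CH:10]=[CH:3]\[CH:9]=[CH:1]/[CH3:11])c1`

`C1CC([CH2:7]/[CH:6]=[CH:10]\[CH:3]=[CH:9]/[CH:1]=[CH2:11])C1>>C1CC(/[CH:7]=[CH:6]/[CH:10]=[CH:3]\[CH:9]=[CH:1]/[CH3:11])C1`

One class holds both reactions shown: taken from left to right as drawn, either one is a [1,7]-sigmatropic hydrogen shift.

In the 3-nitrophenyl member and in the cyclobutyl member alike, the atoms whose bonds change form one open chain of seven carbon atoms, running C7, C6, C10, C3, C9, C1, C11. On the left-hand side of each reaction stands a triene with double bonds at C6-C10, C3-C9 and C1-C11; C7 is a saturated carbon with two hydrogens, one of them H7, and C11 is a methylene end. On the right-hand side stands an isomeric triene, in which C7 carries a single hydrogen and C11 belongs to a terminal methyl group that includes H7. The right-hand side has a new bond H7-C11, and H7-C7 is lost. C7-C6, C10-C3 and C9-C1 each rises to a double bond, while C6-C10, C3-C9 and C1-C11 each drops to a single bond.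

The one group that is changed stands on C7, on both sides of the reaction, and so on an atom whose bonds change. In the 3-nitrophenyl member it is a benzene ring joined to C7 through one ring carbon, with its nitro group further off, at the meta position to that carbon. In the cyclobutyl member it is a four-membered carbon ring, likewise joined to C7 through one ring carbon.

For both members the reaction energy is taken between the reactant and the product, each at its lowest located minimum, right-hand side less left-hand side; structures are not part of the comparison: reactants and products are the gas-phase ones in both media; what is compared throughout is the electronic reaction energy at B3LYP-D3(BJ)/def2-SVP; which member has the lower, that is the more negative, reaction energy is said only for differences above 1.0 kcal/mol.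

Taken in the gas phase, the reaction energy is -7.8 kcal/mol in the 3-nitrophenyl member's case and -3.4 kcal/mol in the cyclobutyl member's; the 3-nitrophenyl member's reaction energy is the lower of the two, by 4.4 kcal/mol.

For the reaction energy in a conductor-like polarizable continuum model of acetonitrile the calculation returns -7.7 kcal/mol for the 3-nitrophenyl member and -3.5 kcal/mol for the cyclobutyl member: the 3-nitrophenyl member is lower in reaction energy by 4.2 kcal/mol.

Run the cyclobutyl member's reaction forwards and the 3-nitrophenyl member's backwards, on paper: the energy of that exchange is the cyclobutyl member's reaction energy less the 3-nitrophenyl member's.

The shifts from the gas phase to the conductor-like model of acetonitrile are +0.1 kcal/mol (the 3-nitrophenyl member) and -0.1 kcal/mol (the cyclobutyl member); the difference reads +4.4 kcal/mol in the gas phase and +4.2 kcal/mol in the conductor-like model of acetonitrile and so changes by 0.2 kcal/mol.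

Within the class (140 counted pairs from 63 reactions), a pair's difference changes by a median of 0.2 kcal/mol, against 0.2 kcal/mol for a reaction energy alone, both as sizes; in eight pairs out of ten the change is 0.6 kcal/mol or less; for the 90 pairs that can be ranked in the gas phase, the ranking in the conductor-like model of acetonitrile is the same in 87, reversed in none and too close to call in 3; that count includes this pair.

Given a further pair from this class, no correction is applied: the difference in the gas phase is taken over in the conductor-like model of acetonitrile, and eight times out of ten that misses by 0.6 kcal/mol or less; the lower member stays the lower in 87 of 90 pairs that can be ranked; for a single reaction energy the median shift, 0.2 kcal/mol, is not above the 0.2 kcal/mol by which a difference changes; agreement between the two settings is counted; the accuracy of the continuum model is a separate matter.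

The rule, applied to this pair, misses by 0.2 kcal/mol, within the 0.6 kcal/mol allowed; in the gas phase as in the conductor-like model of acetonitrile, the lower reaction energy belongs to the 3-nitrophenyl member.

How often such an estimate holds was counted on some computed cases of the class; for further cases it may hold less often.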